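A: As drawn in `C/[N:6]=[CH:4]/[CH:8]=[C:9](\[CH3:2])C1CCCC1`, C9 carries a cyclopentyl group and the methyl carbon C2, and it is bonded to C8. C8 is joined to C4, C4 is double-bonded to N6, and N6 bears a methyl group.

B: And what has to happen to that skeleton?

A: The step is `C/[N:6]=[CH:4]/[CH:8]=[C:9](/C1CCCC1)[CH3:2]>>C[NH:6]/[CH:4]=[CH:8]\[C:9](C1CCCC1)=[CH2:2]`. H2-C2 breaks and H2-N6 forms. Along the chain, C2-C9 rises to a double bond, C9-C8 drops to a single bond, C8-C4 rises to a double bond and C4-N6 drops to a single bond.

B: What is the one change in the partner?

A: In `C/[N:6]=[CH:4]/[CH:8]=[C:9](\[CH3:2])[N+](=O)[O-]` a nitro group stands on C9 where the cyclopentyl group stood. That position is next to C2, the carbon that gives up H2, and the rest of the structure is the same.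

B: What would one have expected from those structures alone?

A: The forecaster pictured H2 moving with proton-like character and negative charge gathering on C2. It reasoned that the nitro group would stabilise that charge and make H2 easier to remove. It thought the cyclopentyl group would push electron density toward C9 and C2 and work against the departure of H2. It also expected the nitrogen of the product to donate toward the nitro group and stabilise that product, but it was mistaken about the donation: by resonance the lone pair of N6 reaches C8 and C2, not the nitro group on C9. The forecaster concluded that the nitro member would have the clearly lower barrier, and it guessed a definite figure for the gap.

Energies are given in electronic energy at ωB97M-V/def2-TZVP//B3LYP-D3(BJ)/def2-SVP in the gas phase and a barrier is counted from the reactant at its lowest located minimum, unless something else is named. As for the two barriers in the calculation, the blind forecast that the nitro member would have the lower barrier does not hold: the barrier in electronic energy above the reactant at its lowest located minimum at ωB97M-V/def2-TZVP//B3LYP-D3(BJ)/def2-SVP in the gas phase for the nitro member, 31.0 kcal/mol, is higher than that for the cyclopentyl member, 29.4 kcal/mol. The blind forecast of 4.0 kcal/mol for the gap by which the nitro member would lie below the other, both barriers taken in electronic energy above the reactant at its lowest located minimum at ωB97M-V/def2-TZVP//B3LYP-D3(BJ)/def2-SVP in the gas phase, came out 5.6 kcal/mol too large.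

B: Read from one member to the other, what is the difference?

A: In the calculation, the barrier in electronic energy above the reactant at its lowest located minimum at ωB97M-V/def2-TZVP//B3LYP-D3(BJ)/def2-SVP in the gas phase of the cyclopentyl member lies 1.6 kcal/mol below that of the nitro member.

B: Now the transition states. Take H2-C2, the bond beside the changed group, and then H2-N6. How far has each come?

A: The bond orders are of Wiberg's kind, in the IAO basis, at B3LYP-D3(BJ)/def2-SVP. For the two bonds, at the transition state of the nitro member, H2-C2 and H2-N6 are about equally far along. In the partner, H2-C2 and H2-N6 are about equally far along at the transition state of the cyclopentyl member.

B: And across the pair?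

A: The two members are about the same in the mean share of their change in bond order that the two forming and breaking bonds have made, the share of its change in bond order that H2-N6 has made, the share of its change in bond order that H2-C2 has made and the synchronicity, all at the transition state. Along the path, the transition state is central in both members.

B: Where does the step end?

A: At the product, the reaction energy in electronic energy between the reactant and the product, each at its lowest located minimum at ωB97M-V/def2-TZVP//B3LYP-D3(BJ)/def2-SVP in the gas phase for the nitro member, 6.3 kcal/mol, is higher than that for the cyclopentyl member, 4.7 kcal/mol.

B: What do the barriers look like with the method that gave the geometries?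

A: There, the barrier in electronic energy above the reactant at its lowest located minimum at B3LYP-D3(BJ)/def2-SVP in the gas phase for the nitro member, 26.5 kcal/mol, and that for the cyclopentyl member, 25.6 kcal/mol, are about the same.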